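`C[N-:9][N+:6]#[C:2]C(F)(F)F.CO[C:8]#[CH:1]`

Bonds to make: C2-C8 and N9-C1, with none to break outright, in `C[N-:9][N+:6]#[C:2]C(F)(F)F.CO[C:8]#[CH:1]>>CO[c:8]1[c:2](C(F)(F)F)[n:6][n:9](C)[cH:1]1`. As drawn, from left to right, this step is a 1,3-dipolar cycloaddition of a nitrile imine to an alkyne.

Left side, the nitrile imine: an open chain C2, N6, N9. N9 carries a methyl group and the formal negative charge. N6 carries the formal positive charge and has no substituent, only its two chain neighbours. C2 is tied to N6 by a triple bond and carries a trifluoromethyl group. Its partner is methoxyacetylene, a terminal alkyne: C8 carries the methoxy group through its oxygen, C1 carries the one hydrogen, and C8-C1 is drawn as a triple bond. Right side, a single neutral molecule, a pyrazole, with the formal charges gone. The new bond C2-C8 joins the carbon bearing the trifluoromethyl group to the carbon bearing the methoxy group. The new bond N9-C1 joins the methylated nitrogen to the carbon bearing the hydrogen. These two bonds close a ring of five atoms, in the order C2, N6, N9, C1, C8. C2-N6 and C8-C1 are triple on the left and ring bonds of the pyrazole on the right.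

Electronic energies in the gas phase are used throughout; reaction energies are differences between the separate, relaxed molecules of the two sides; both levels are run on one set of geometries, from B3LYP-D3(BJ)/def2-SVP. At M06-2X/def2-TZVP this step's reaction energy is -117.0 kcal/mol; at ωB97M-V/def2-TZVP it is -120.8 kcal/mol: the reaction energy shifts by -3.8 kcal/mol. For this class (384 counted steps), the shift has its median at -4.0 kcal/mol; -5.1 kcal/mol to -3.1 kcal/mol holds eight of ten; among those counted, this step lies inside that span. On a further step of the class, its reaction energy at M06-2X/def2-TZVP less 4.0 kcal/mol stands for the one at ωB97M-V/def2-TZVP, usually to within 1.1 kcal/mol, as far as that span reaches from the median; the margin is on the shift between the two levels alone, not on how accurate either level is. On this step: -117.0 kcal/mol less 4.0 kcal/mol gives -121.0 kcal/mol, against -120.8 kcal/mol at ωB97M-V/def2-TZVP, 0.2 kcal/mol away, inside the margin.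

How often such an estimate holds was counted on some computed cases of the class; for further cases it may hold less often.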